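Two groups stand next to the reacting atoms in `N#CC[N:5]=[N+:2]=[N-:1].CC(C)O[CH:8]=[CH2:7]>>CC(C)O[C@H:8]1[N:5](CC#N)[N:2]=[N:1][CH2:7]1`: a cyanomethyl group on N5 and an isopropoxy group on C8. The step drawn here, read from left to right, is a 1,3-dipolar cycloaddition of an azide to an alkene. The azide, `N#CC[N:5]=[N+:2]=[N-:1]`, is an open chain of three nitrogens. N5 is the nitrogen that carries the substituent, N2 the central nitrogen with a formal positive charge, and N1 the terminal nitrogen with a formal negative charge; N5 is doubly bonded to N2, and N2 is doubly bonded to N1. The substituent is a methylene carbon bearing the cyano group, which stands one carbon away from N5 and takes no part in the bond changes. The alkene, `[CH2:7]=[CH:8]OC(C)C`, is isopropyl vinyl ether. Its double bond joins C8 and C7. C8 bears one hydrogen and the ether oxygen, and that oxygen carries the isopropyl group; C7 is a terminal methylene carbon with two hydrogens. Two bonds form in this step, and they join the two ends of the azide to the two ends of the alkene: N5-C8 forms between the substituted nitrogen and the oxygen-bearing carbon, and N1-C7 forms between the terminal nitrogen and the methylene carbon. N5-N2 drops to a single bond, and C8-C7 drops to a single bond. At the saddle point the reacting atoms form a ring of five atoms. The product, `CC(C)O[C@@H:8]1[CH2:7][N:1]=[N:2][N:5]1CC#N`, contains a new five-membered ring of three nitrogens and two carbons. In it N5 bears the cyanomethyl group, C8 keeps its hydrogen and the isopropoxy group, C7 is a ring methylene, and N2 and N1 share a double bond and carry no formal charge. Counted from the separated molecules: electronic energies, gas phase, geometries from B3LYP-D3(BJ)/def2-SVP throughout. This step's barrier reads 16.4 kcal/mol at B3LYP/def2-SVP and 9.1 kcal/mol at B3LYP-D3(BJ)/def2-SVP, a move by -7.3 kcal/mol. Its class, 443 steps computed alike, has a median of -7.8 kcal/mol for that change, with eight of ten from -9.4 kcal/mol to -6.3 kcal/mol: this step lies inside that span. What to allow for on a next step of this class computed alike: 1.6 kcal/mol around the barrier at B3LYP/def2-SVP with the class's median added, as in eight of ten or more of these steps. For this step the sum is 8.6 kcal/mol and the barrier at B3LYP-D3(BJ)/def2-SVP 9.1 kcal/mol: 0.5 kcal/mol apart, within the allowance.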